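`Fc1ccccc1[C@@H:2]1[CH:5]=[CH:4][CH2:9]1>>Fc1ccccc1/[CH:2]=[CH:5]/[CH:4]=[CH2:9]` and `c1ccc(C[C@H:2]2[CH:5]=[CH:4][CH2:9]2)cc1>>c1ccc(C/[CH:2]=[CH:5]/[CH:4]=[CH2:9])cc1`.

One class holds both reactions shown: taken from left to right as drawn, either one is an electrocyclic ring opening of a cyclobutene.

The single change between the two structures is the group on C2: the 2-fluorophenyl member carries a 2-fluorophenyl group there, the benzyl member a benzyl group. On the left-hand side of each reaction stands a four-membered carbon ring, with C2, C5, C4 and C9 in ring order, C5 and C4 doubly bonded, C9 a methylene carbon, and C2 bearing one hydrogen and the group. On the right-hand side stands an open chain in the order C2, C5, C4, C9, with a methylene end at C9 and the group at the other end, on C2. In both reactions the C2-C9 bond breaks, C2-C5 rises to a double bond, C4-C9 rises to a double bond, and C5-C4 drops to a single bond. Each group stands on C2, an atom whose bonds change, on both sides of its reaction. In the 2-fluorophenyl member a carbon of the benzene ring is bonded directly to C2, and the fluorine stands on the neighbouring ring carbon. In the benzyl member the group's methylene carbon is bonded to C2, and the unsubstituted phenyl ring stands one carbon away from C2.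

Gas phase and electronic energy are common to the four reaction energies; for both members the reaction energy is taken between the reactant and the product, each at its lowest located minimum, right-hand side less left-hand side; the four numbers rest on the structures optimised at B3LYP-D3(BJ)/def2-SVP; lower means more negative or less positive, and a lower member is named only where the two differ by more than 1.0 kcal/mol.

The reaction energies at M06-2X/def2-TZVP are -13.7 kcal/mol (the 2-fluorophenyl member) and -11.2 kcal/mol (the benzyl member), so that the 2-fluorophenyl member lies 2.5 kcal/mol lower.

The 2-fluorophenyl member's reaction energy at ωB97M-V/def2-TZVP amounts to -11.4 kcal/mol, the benzyl member's to -9.8 kcal/mol; the 2-fluorophenyl member's reaction energy is the lower of the two, by 1.6 kcal/mol.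

Run the benzyl member's reaction forwards and the 2-fluorophenyl member's backwards, on paper: the energy of that exchange is the benzyl member's reaction energy less the 2-fluorophenyl member's.

The step from M06-2X/def2-TZVP to ωB97M-V/def2-TZVP changes the reaction energy of the 2-fluorophenyl member by +2.3 kcal/mol and that of the benzyl member by +1.4 kcal/mol; the difference was +2.5 kcal/mol and becomes +1.6 kcal/mol: a change of 0.9 kcal/mol.

From 120 reactions of this class 177 pairs were formed and counted: a pair's difference changes by a median of 0.2 kcal/mol, against 1.4 kcal/mol for a reaction energy alone, both as sizes; in eight pairs out of ten the change is 0.6 kcal/mol or less; ranking is possible at M06-2X/def2-TZVP for 107 pairs: at ωB97M-V/def2-TZVP the ranking comes out the same in 95, opposite in none, too close to call in 12; that count includes this pair.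

In the case of one more pair from this class, no correction is applied: the difference at M06-2X/def2-TZVP is taken over at ωB97M-V/def2-TZVP, and eight times out of ten that misses by 0.6 kcal/mol or less; of the 107 ranked pairs the ranking survives in 95; the 0.2 kcal/mol of a difference compares with 1.4 kcal/mol for a reaction energy on its own: at least double; the counts compare one setting with the other and give no verdict on either level.

Held against that rule, this pair's difference changes by 0.9 kcal/mol, outside the rule's 0.6 kcal/mol; at M06-2X/def2-TZVP as at ωB97M-V/def2-TZVP, the lower reaction energy belongs to the 2-fluorophenyl member.

How often such an estimate holds was counted on some computed cases of the class; for further cases it may hold less often.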